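Question: which bonds change between which atoms in `CC(=O)[C:5]#[N+:3][N-:4]C.CC[C:7](C)=[CH2:6]>>CC[C@:7]1(C)[C:5](C(C)=O)=[N:3][N:4](C)[CH2:6]1`, and how does the computed barrier of this step stand among those of its class?

The step drawn here, read from left to right, is a 1,3-dipolar cycloaddition of a nitrile imine to an alkene.

In the nitrile imine `C[N-:4][N+:3]#[C:5]C(C)=O`, C5 carries an acetyl group and a triple bond to N3. N3 bears the formal positive charge and is bonded to N4, which bears the formal negative charge and a methyl group. In the alkene `[CH2:6]=[C:7](C)CC`, the double bond joins C7, which carries an ethyl group and a methyl group, to C6, a methylene end. The new bond C5-C7 joins the acetyl-bearing carbon to the carbon with the ethyl and methyl groups, and the new bond N4-C6 joins the methylated nitrogen to the methylene carbon. C7-C6 drops to a single bond. C5-N3, triple in the nitrile imine, is a double bond in `CC[C@@:7]1(C)[CH2:6][N:4](C)[N:3]=[C:5]1C(C)=O`, and the formal charges on N3 and N4 are gone. The ring of this product has five atoms, C5, N3, N4, C6 and C7, and C7 is a stereocentre with the configuration as drawn.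

The level is B3LYP-D3(BJ)/def2-SVP throughout, and the kind of energy is electronic; every barrier is taken from the separated molecules; no structure was relaxed in a solvent model: each such model acts on the gas-phase geometries as they are.

This step's barrier is 4.3 kcal/mol in the gas phase and 6.9 kcal/mol in a conductor-like polarizable continuum model of acetonitrile; that makes a shift of +2.6 kcal/mol.

Among the steps counted for the class, 217 in all, the same change of medium shifts the barrier by +2.2 kcal/mol in the median, and by +1.4 kcal/mol to +3.0 kcal/mol in eight of ten; this step is one of the counted; it lies within that span.

When a further step of the class is taken up, to get the barrier in the conductor-like model of acetonitrile, add 2.2 kcal/mol to the one in the gas phase; the margin on that is 0.8 kcal/mol, the farthest that the span runs from its median; the margin takes up the spread of the shift: how near a continuum model comes to a real solvent is another matter.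

Worked through for this step, 4.3 kcal/mol plus 2.2 kcal/mol equals 6.5 kcal/mol, and the calculation in the conductor-like model of acetonitrile has 6.9 kcal/mol; the two lie 0.4 kcal/mol apart, inside the margin; without the 2.2 kcal/mol of the rule the gap is 2.6 kcal/mol.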